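As drawn, a dimethylsilyl group and a fluorine atom sit at opposite ends of a three-carbon chain: `C[SiH:8](C)[CH2:3]/[CH:7]=[CH:1]/F>>C[SiH:8](C)[C@H:1](F)[CH:7]=[CH2:3]`. The step drawn here, read from left to right, is a 1,3-silyl shift of an allylsilane. In the left-hand structure, Si8 carries two methyl groups and one hydrogen, and its fourth bond runs to C3. C3 is a methylene carbon with two hydrogens, and a single bond joins it to C7. C7 carries one hydrogen and stands in the middle of the chain, joined by a double bond to C1. C1 carries one hydrogen and the fluorine, which places the halogen on the alkene carbon remote from silicon. The double bond is drawn trans, with C3 and the fluorine across it from each other. The reactant holds no ring. Four atoms take part in the change: Si8, C3, C7 and C1. Si8-C3 breaks, and Si8-C1 forms as the new bond, which puts silicon on the carbon that bears the fluorine. C3-C7 rises to a double bond, and C7-C1 drops to a single bond. The two methyl groups and the hydrogen on Si8 keep their bonds to silicon, and the fluorine keeps its bond to C1. In the product, C1 bears silicon, fluorine, hydrogen and C7, four different groups, and is drawn as a stereocentre, while C3 has become the methylene end of a terminal double bond. Both barriers are electronic energies in the gas phase, counted from the reactant at its lowest located minimum, on geometries from B3LYP-D3(BJ)/def2-SVP. -1.2 kcal/mol: by so much this step's barrier moves from B3LYP/def2-SVP, 57.2 kcal/mol, to B3LYP-D3(BJ)/def2-SVP, 56.0 kcal/mol. That move has a median of -1.6 kcal/mol in its class (138 steps computed alike) and runs from -2.6 kcal/mol to -0.4 kcal/mol in eight of ten: this step lies inside that span. In eight of ten or more of these steps the class's median, added to the barrier at B3LYP/def2-SVP, gave the barrier at B3LYP-D3(BJ)/def2-SVP to within 1.2 kcal/mol: on a next step of the class computed alike allow for that much. For this step the sum is 55.6 kcal/mol and the barrier at B3LYP-D3(BJ)/def2-SVP 56.0 kcal/mol: 0.4 kcal/mol apart, within the allowance; without the median added the miss is 1.2 kcal/mol; this step is itself among the 138 steps counted.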